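I start with what is drawn. One partner is `N[C:3](=[O:2])O`. Its carbon C3 carries an amino group, a hydroxy group and the doubly bonded oxygen O2. The other partner is `C=[C:7]=[CH:9][NH2:1]`. Its carbon C7 is the middle carbon of the allene, with a methylene end on one side and C9 on the other. C9 is bonded to N1, and N1 bears H1. The product is `[H]/N=C\C(=C)C(N)(O)O`.

Now the bookkeeping. C3-C7 forms. O2-H1 forms. N1-H1 breaks. In the drawing C7-C9 drops to a single bond, C9-N1 rises to a double bond, and C3-O2 drops to a single bond. I count the reacting atoms round: N1, H1, O2, C3, C7, C9. That is a ring of six atoms.

What would one expect from the structures alone? The forecaster reasoned that the lone pair on N1 pushes density through C9 onto C7, so that C7 would attack C3. The forecaster judged the carbonyl group a poor acceptor, because its amino and hydroxy groups would feed density into it. The forecaster thought the hydrogen would move with greater ease from nitrogen than from carbon. Weighing these, it expected a barrier somewhat above that of activated cases. The forecaster argued that the partners are polarized, so the carbon-carbon bond should change before the oxygen-hydrogen bond. Charge should then build on O2 and N1, and only then would H1 leave. The forecaster pictured a central transition state. Past it, a distinct second phase was expected, giving a path in two stages.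

Now I walk the path. Two conventions before any number. On energies, what follows is electronic energy at B3LYP-D3(BJ)/def2-SVP in the gas phase wherever nothing else is named, with each barrier counted from the complex of the two partners. On bonding, bond orders are Wiberg bond orders in the IAO basis and charges are IAO charges.

I look at the start of the stretch. Where do H1 and C7 stand there? The calculation gives this: at 2% of the stretch of the path in which the bonds change the electronic energy at B3LYP-D3(BJ)/def2-SVP in the gas phase is 17.3 kcal/mol above the complex of the two partners, with C3-C7 at 2.58 Å (bond order 0.03), O2-H1 at 1.88 Å (0.05), N1-H1 at 1.03 Å (0.85).

Next I go to the top of the profile. I want to see the same three bonds there. According to the calculation, at 41% of that stretch the energy is 48.9 kcal/mol, with C3-C7 at 2.22 Å (bond order 0.32), O2-H1 at 1.11 Å (0.55), N1-H1 at 1.43 Å (0.30).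

That point is the saddle. The calculation puts the climb as a 48.9 kcal/mol barrier in electronic energy above the complex of the two partners at B3LYP-D3(BJ)/def2-SVP in the gas phase. Right beside it, on the same geometry, the calculation gives a 51.7 kcal/mol barrier in electronic energy above the complex of the two partners at ωB97M-V/def2-TZVP//B3LYP-D3(BJ)/def2-SVP in the gas phase.

Which of the two new bonds has come further at the saddle? The calculation says that at the transition state, O2-H1 is further along than C3-C7.

Now the accounts. On the height: the blind forecast of 30.0 kcal/mol for the barrier in electronic energy above the complex of the two partners at B3LYP-D3(BJ)/def2-SVP in the gas phase came out 18.9 kcal/mol too low. On the place of the saddle: the blind forecast that the transition state would be central holds: judged by how far the bond changes have come, the transition state is central. On the sequence: the forecast that C3-C7 would change before O2-H1 along the path has the numbers leaning against it: they put O2-H1 ahead, though not by enough on every measure for a firm call. On the shape of the path: the forecast that the path would run in two stages does not hold: along the path the bonds change in one stage.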